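`C[C:3]#[CH:6].COc1ccc([S:7][OH:4])cc1>>COc1ccc([S@@:7]([C:3](C)=[CH2:6])=[O:4])cc1`

`C[C:3]#[CH:6].Clc1cccc([S:7][OH:4])c1>>C[C:3](=[CH2:6])[S@:7](c1cccc(Cl)c1)=[O:4]`

One class holds both reactions shown: taken from left to right as drawn, either one is a syn addition of a sulfenic acid to an alkyne over five centres, giving the vinyl sulfoxide.

The single change between the two structures is the aryl ring on S7: a 4-methoxyphenyl group in the 4-methoxyphenyl member, a 3-chlorophenyl group in the 3-chlorophenyl member. On the left of each reaction stand two molecules, propyne and a sulfenic acid, whose sulfur S7 carries that ring and O4, with H4 on O4. In propyne, C3 bears the methyl group and C6 is the terminal carbon. On the right stands one molecule, a vinyl sulfoxide. S7 now carries the ring, O4 and C3; C3 bears the methyl group, and C6 is a methylene end that holds the former H4. Both members share the same bond changes. The right-hand side has two bonds that the left-hand side lacks, C3-S7 and C6-H4. O4-H4 is gone. C6-C3 is triple on the left and double on the right, and the sulfur-oxygen bond is single on the left and double on the right. The changed ring sits directly on S7, an atom whose bonds change, on both sides of the arrow. The substituent itself stands out on the ring, the methoxy group para to the carbon bonded to S7, the chlorine meta to it.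

Right-hand side less left-hand side, taken between the separate, relaxed molecules of the two sides: that is either member's reaction energy; the four reaction energies are computed at B3LYP-D3(BJ)/def2-SVP for the gas phase; reactants and products keep the structures optimised at B3LYP-D3(BJ)/def2-SVP, where their harmonic frequencies are computed as well; which member has the lower, that is the more negative, reaction energy is said only for differences above 1.0 kcal/mol; zero-point correction means adding, for each molecule, the energy that its harmonic vibrations keep at absolute zero. The 4-methoxyphenyl member's reaction energy in electronic energy amounts to -25.8 kcal/mol, the 3-chlorophenyl member's to -24.3 kcal/mol: the 4-methoxyphenyl member is lower in reaction energy by 1.5 kcal/mol. In the zero-point-corrected energy the reaction energy of the 4-methoxyphenyl member is -22.9 kcal/mol and that of the 3-chlorophenyl member -21.5 kcal/mol; the 4-methoxyphenyl member's reaction energy is the lower of the two, by 1.4 kcal/mol. Subtracting the 4-methoxyphenyl member's reaction energy from the 3-chlorophenyl member's gives the energy of a formal exchange: the 3-chlorophenyl member's reaction forwards, the 4-methoxyphenyl member's backwards. The 4-methoxyphenyl member's reaction energy shifts by +2.9 kcal/mol between electronic energy and the zero-point-corrected energy; the 3-chlorophenyl member's shifts by +2.8 kcal/mol; that takes the difference from +1.5 kcal/mol to +1.4 kcal/mol: a change of 0.1 kcal/mol. From 172 reactions of this class 217 pairs were formed and counted: this change of the kind of energy shifts a reaction energy by 2.9 kcal/mol and the difference within a pair by 0.1 kcal/mol, median sizes; in eight pairs out of ten the difference changes by at most 0.2 kcal/mol; a lower member is named in electronic energy in 144 pairs; in the zero-point-corrected energy that member stays lower in 143, gives way in none, and the call is too close in 1; that count includes this pair. In the case of one more pair from this class, the difference in electronic energy serves as the estimate in the zero-point-corrected energy, to within 0.2 kcal/mol eight times out of ten; the lower member stays the lower in 143 of 144 pairs that can be ranked; for a single reaction energy the median shift is 2.9 kcal/mol, two times the difference's 0.1 kcal/mol or more; agreement between the two settings is counted; the accuracy of the harmonic treatment is a separate matter. Carried over unchanged, this pair's difference would be off by 0.1 kcal/mol, within the 0.2 kcal/mol allowed; and the 4-methoxyphenyl member keeps the lower reaction energy from electronic energy to the zero-point-corrected energy.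

How often such an estimate holds was counted on some computed cases of the class; for further cases it may hold less often.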